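Only the structures, the bonds that change, the level, the medium and the question were open to the forecast; no number of the calculation was. The step as drawn is `C=CC[N+:1](=[CH2:7])[O-:6].CC(=O)N[C:2](C)=[CH2:3]>>C=CC[N:1]1[CH2:7][CH2:3][C@:2](C)(NC(C)=O)[O:6]1`. The step drawn here, read from left to right, is a 1,3-dipolar cycloaddition of a nitrone to an alkene. Partner A is `C=CC[N+:1](=[CH2:7])[O-:6]`, which bears N1, O6 and C7, and partner B is `[CH2:3]=[C:2](C)NC(C)=O`, which bears C2 and C3. Partner A carries an allyl group on N1, which bears a formal positive charge, and a formal negative charge sits on O6. C7 is a methylene end doubly bonded to N1. In partner B the methylene end C3 is doubly bonded to C2, and C2 bears a methyl group and the nitrogen of an acetamido group. Two bonds form, C7-C3 and O6-C2, and they close a five-membered ring of N1, C7, C3, C2 and O6. C7-N1 drops to a single bond, and C3-C2 drops to a single bond.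

The forecaster reasoned that an unsubstituted C7 would be the most electrophilic end of the dipole. It expected the amide nitrogen to push electron density onto C3. The forecaster concluded that the strongest orbital interaction should join C7 to C3, and that this bond should be well advanced at the transition state. It reasoned that positive character at C2 should find support in the nitrogen lone pair, so that O6-C2 could lag. The forecaster judged that the oxygen-carbon distance should be the longer of the two. The forecaster reasoned that an electron-rich alkene and an unsubstituted C7 should keep the barrier down for a step of this type. It also reasoned that two new sigma bonds, made at the cost of one pi bond in each partner, should release energy. The forecaster concluded that the transition state should come early, with both forming bonds still long and the ring far from closed.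

In the calculation the path has a single stage, and the saddle point carries a single imaginary frequency of 399i cm-1. The saddle point has the exo shape, with the reacting atoms in a ring of five atoms. Endo and exo go by the alkene's methyl group here, and not by its amide group. The optimised structure has C7-C3 measuring 2.12 Å at the transition state. The forecast of 2.15 Å for C7-C3 was 0.03 Å too long, which counts as a hit. On the oxygen side, the saddle point has O6-C2 measuring 2.27 Å, and the forecast of 2.42 Å for O6-C2 was 0.15 Å too long, which counts as a hit. The finished ring has C7-C3 measuring 1.54 Å at the product end of the path and O6-C2 measuring 1.45 Å.

Lengths give one view of the saddle point, and the electronic structure gives another. Charges are IAO charges and bond orders are Wiberg bond orders in the IAO basis, at B3LYP-D3(BJ)/def2-SVP. The two new contacts appear with C7-C3 with a bond order of 0.43 at the transition state and O6-C2 with a bond order of 0.25. Within the partners, the saddle point shows C7-N1 with a bond order of 1.36, C3-C2 with a bond order of 1.46 and N1-O6 with a bond order of 1.21. Set against the two ends of the path, C7-C3 has made 43% of its change in bond order, and O6-C2 has made 27% of its change in bond order. On average the two forming bonds stand at 35% of their change in bond order. On the position of the saddle point along the path, the blind forecast that the transition state would be early holds: the saddle point is early. Between the partners, partner A has taken up 0.06 e of charge at the transition state, and partner B has given up 0.06 e of charge at the transition state.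

The remaining question is the height of the climb. What follows is electronic energy at ωB97M-V/def2-TZVP on geometries from B3LYP-D3(BJ)/def2-SVP in the gas phase, with each barrier counted from the complex of the two partners, wherever nothing else is named. The ring closure comes with a -26.7 kcal/mol reaction energy at ωB97M-V/def2-TZVP//B3LYP-D3(BJ)/def2-SVP in the gas phase, in electronic energy, between the minima at the two ends of the path. Two continuum media enter next. At B3LYP-D3(BJ)/def2-SVP, in electronic energy, the SMD (solvation model based on density) continuum model of acetonitrile in place of the gas phase moves the barrier, counted from the complex of the two partners, by 0.5 kcal/mol: the two values count as about the same. At B3LYP-D3(BJ)/def2-SVP, in electronic energy, the SMD (solvation model based on density) continuum model of toluene in place of the gas phase moves the barrier, counted from the complex of the two partners, by 0.4 kcal/mol: the two values count as about the same. How high does the saddle point stand above the complex, level by level? With the saddle point and the minima on both sides kept as optimised at B3LYP-D3(BJ)/def2-SVP, the barrier in electronic energy above the complex of the two partners in the gas phase comes to 15.7 kcal/mol at B3LYP-D3(BJ)/def2-SVP, 18.0 kcal/mol at B3LYP-D3(BJ)/def2-TZVP, 19.9 kcal/mol at M06-2X/6-311+G(d,p), 19.7 kcal/mol at ωB97X-D/6-311+G(d,p) and 20.0 kcal/mol at ωB97M-V/def2-TZVP. The blind forecast of 14.5 kcal/mol for the barrier in electronic energy above the complex of the two partners at ωB97M-V/def2-TZVP//B3LYP-D3(BJ)/def2-SVP in the gas phase was 5.5 kcal/mol too low.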